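What sits on and next to the reacting atoms? The reaction as drawn is `C[C:6]1=[C:1](c2ccc(Br)cc2)[CH2:10][CH:9]=[CH:8][CH2:7]1>>C[c:6]1[c:1](-c2ccc(Br)cc2)[cH:10][cH:9][cH:8][cH:7]1.[H][H]`. The step drawn here, read from left to right, is a loss of dihydrogen from a cyclohexa-1,4-diene to an arene.

The reactant is a six-membered carbon ring with two double bonds, C1-C6 and C8-C9. C6 carries a methyl group and C1 a bromophenyl group, with the bromine para to the ring bond, and neither of these two carbons bears hydrogen. C9 and C8 each bear one hydrogen and no other group. Between the two double bonds stand the two methylene carbons, C10 and C7, opposite each other in the ring. C10 has C1 and C9 as its neighbours in the ring. C7 has C6 and C8.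

Which hydrogens are involved? H10 sits on C10 and H7 sits on C7, one from each methylene carbon, and each of these carbons bears one further hydrogen that stays in place. H10-C10 and C7-H7 break, and H10-H7 forms. The two hydrogens depart as dihydrogen, a separate product molecule.

What becomes of the ring bonds? C10-C1, C10-C9, C6-C7 and C7-C8, all single in the reactant, gain double-bond character. C1-C6 and C8-C9 drop toward a single bond. The six ring carbons stay joined in the same sequence.

What is new in the product? The six-membered ring is now a benzene ring, and C10 and C7 are each ring carbons with one hydrogen. The methyl and bromophenyl groups stand on adjacent carbons of this ring, giving a biaryl.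

Geometries from B3LYP-D3(BJ)/def2-SVP; on them electronic energies in the gas phase, barriers from the reactant at its lowest located minimum. This step's barrier is 45.2 kcal/mol at B3LYP-D3(BJ)/def2-SVP and 49.2 kcal/mol at ωB97M-V/def2-TZVP: it moves by +4.0 kcal/mol. Eight of ten of the 73 steps of its class computed alike show a move between +3.2 kcal/mol and +4.0 kcal/mol, with a median of +3.6 kcal/mol: this step lies at the upper edge of that span. For a next step of this class computed alike: add the class's median to the barrier at B3LYP-D3(BJ)/def2-SVP and allow for 0.4 kcal/mol: so near the sum came to the barrier at ωB97M-V/def2-TZVP in eight of ten or more of these steps. On this step itself 45.2 kcal/mol with the median added gives 48.8 kcal/mol, 0.4 kcal/mol from the 49.2 kcal/mol at ωB97M-V/def2-TZVP: within that allowance.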